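`C/[CH:5]=[CH:1]/[CH:2]=[CH2:9].N#C/[CH:8]=[CH:3]\C#N>>C[C@@H:5]1[CH:1]=[CH:2][CH2:9][C@H:8](C#N)[C@@H:3]1C#N`

`CS(=O)(=O)/[CH:5]=[CH:1]/[CH:2]=[CH2:9].N#C/[CH:8]=[CH:3]\C#N>>CS(=O)(=O)[C@@H:5]1[CH:1]=[CH:2][CH2:9][C@H:8](C#N)[C@@H:3]1C#N`

The two reactions drawn here belong to one class: read from left to right, each is a Diels-Alder reaction.

The methyl member and the methylsulfonyl member share one dienophile, a dinitrile with a double bond between C8 and C3, each of these two carbons carrying one cyano group. They also share a four-carbon diene chain, C5, C1, C2 and C9, with double bonds between C5 and C1 and between C2 and C9; C9 is an unsubstituted methylene end. In both reactions two bonds form, C9-C8 and C5-C3, and no bond breaks. C1-C5, C9-C2 and C8-C3 each drop to a single bond, and C2-C1 rises to a double bond. The one group that is changed stands on C5: a methyl group in the methyl member, and a methylsulfonyl group, attached through its sulfur atom, in the methylsulfonyl member. It therefore sits directly on an atom that gains a bond. Each product is a cyclohexene, a ring of six carbons in the sequence C5, C1, C2, C9, C8, C3, with its one double bond between C1 and C2. C3, bearing its cyano group, is the ring neighbour of C5, and C5, C8 and C3 are drawn as stereocentres.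

A barrier means, for both members, the height above the separated molecules; the barriers are given in electronic energy, in the gas phase; a gap is called only where it is larger than 1.0 kcal/mol; each structure is the one optimised at B3LYP-D3(BJ)/def2-SVP, whatever the level of its energy.

At B3LYP-D3(BJ)/def2-SVP one finds a barrier of 10.0 kcal/mol for the methyl member and of 10.7 kcal/mol for the methylsulfonyl member: 0.7 kcal/mol apart, and so too close to call.

For the methyl member the barrier at ωB97M-V/def2-TZVP is 15.5 kcal/mol, for the methylsulfonyl member it is 18.5 kcal/mol: the two lie 3.0 kcal/mol apart, and the methyl member has the lower barrier.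

Going from B3LYP-D3(BJ)/def2-SVP to ωB97M-V/def2-TZVP, the barrier of the methyl member moves by +5.5 kcal/mol, that of the methylsulfonyl member by +7.8 kcal/mol; taken as the methylsulfonyl member's barrier less the methyl member's, the gap is +0.7 kcal/mol at B3LYP-D3(BJ)/def2-SVP and +3.0 kcal/mol at ωB97M-V/def2-TZVP, a move of 2.3 kcal/mol.

For the 3,504 pairs counted in this class, which 3,747 reactions make up, the median size of a barrier's move is 6.8 kcal/mol, that of a gap's move 0.4 kcal/mol; 0.8 kcal/mol or less is the move of eight gaps in ten; of the 2,050 pairs whose gap is called at B3LYP-D3(BJ)/def2-SVP, the order at ωB97M-V/def2-TZVP is the same in 1,708, the reverse in 3 and too close to call in 339; the count takes in this pair too.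

As for a further pair of this class, the gap at ωB97M-V/def2-TZVP is estimated as the gap at B3LYP-D3(BJ)/def2-SVP, plus or minus 0.8 kcal/mol in eight cases of ten; against a gap's 0.4 kcal/mol, a barrier's own median move is 6.8 kcal/mol: twice as much or more; the 0.8 kcal/mol comes from the spread of the gaps' moves and says nothing of the error of either level.

Worked on this pair: a move of 2.3 kcal/mol, beyond the allowance of 0.8 kcal/mol; too close to call at B3LYP-D3(BJ)/def2-SVP, the pair's order is called at ωB97M-V/def2-TZVP: the methyl member has the lower barrier.

How often such an estimate holds was counted on some computed cases of the class; for further cases it may hold less often.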